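On the left of `FC(F)(F)Oc1ccc([C:8]#[N+:6][CH-:1][CH:7]=[CH2:3])cc1>>FC(F)(F)Oc1ccc([C:8]2=[N:6][CH:1]=[CH:7][CH2:3]2)cc1`, an aryl ring bearing a trifluoromethoxy group in the para position sits on C8, and a vinyl group sits on C1. The step drawn here, read from left to right, is a 1,5-electrocyclisation of a C-vinyl nitrile ylide. The starting molecule `[CH2:3]=[CH:7][CH-:1][N+:6]#[C:8]c1ccc(OC(F)(F)F)cc1` is an open chain hung on that aryl ring: C8 is drawn triply bonded to N6, N6 carries a formal plus charge, and C1 next to it carries a formal minus charge and one hydrogen. The vinyl group is made of C7, with one hydrogen, and C3, a methylene end with two hydrogens. C8 carries no hydrogen at all, only the aryl ring. The product `FC(F)(F)Oc1ccc([C:8]2=[N:6][CH:1]=[CH:7][CH2:3]2)cc1` is a neutral molecule built on a five-membered ring of four carbons and one nitrogen, with the aryl ring as its one substituent. The two structures are isomers of each other. One new bond appears, C8-C3, which joins the carbon bearing the aryl ring to the methylene end of the vinyl group. As drawn, no bond is lost outright. C8-N6 is triple on the left and double on the right, where it is the ring's carbon-nitrogen double bond. C7-C3 drops to a single bond, and C1-C7 rises to a double bond. Both formal charges are gone on the product side. The two reaction energies told here are taken between the reactant and the product, each at its lowest located minimum, as the product side's energy less the reactant side's; throughout this class one molecule becomes another; the level is B3LYP-D3(BJ)/def2-SVP in the gas phase, for geometries and harmonic frequencies too; 298.15 K, every species an ideal gas at 1 atm. This step has an electronic reaction energy of -42.1 kcal/mol; in free energy it stands at -39.1 kcal/mol: a correction of +3.0 kcal/mol. +1.9 kcal/mol is the entropy term by itself: with the count of molecules unchanged, translation carries over and rotation nearly so; beside the entropy term stands +1.1 kcal/mol of zero-point energy and thermal enthalpy. Over 14,077 computed steps of every class in which one molecule becomes another (up to 26 non-hydrogen atoms), the median correction is 0.0 kcal/mol, four in five from -1.7 kcal/mol to +2.8 kcal/mol; without a class to go by, the estimate is the electronic reaction energy itself, give or take 2.8 kcal/mol. The 99 steps counted for this class have their median correction at +3.4 kcal/mol, and four in five of the corrections lie between +2.6 kcal/mol and +4.0 kcal/mol; the step told here stands inside that range. The finer rule puts the reaction energy in free energy of a further step of the class at its electronic reaction energy plus 3.4 kcal/mol, margin 0.8 kcal/mol, as far as that range reaches from the median; it is the correction's spread that the margin measures: how accurate the reaction energy is at this level is another matter. Worked on this step, the rule by the count of molecules keeps -42.1 kcal/mol; computed: -39.1 kcal/mol; 3.0 kcal/mol apart, outside the count's margin of 2.8 kcal/mol. The class's rule yields -42.1 kcal/mol plus 3.4 kcal/mol, that is -38.7 kcal/mol, and leaves 0.4 kcal/mol to the computed -39.1 kcal/mol: inside the class's margin of 0.8 kcal/mol; on this step the class's rule is the closer of the two. This step's electronic reaction energy is better taken from ωB97M-V/def2-TZVP, which on the same geometries gives -50.8 kcal/mol.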